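How far along its path does the saddle point of this step lie, and does that go with the rest of its class?

Let us begin at the reactant end of the path, where every bond is still as drawn: `C[C@H:3]1[CH:1]=[C:2](c2cc(F)cc(F)c2)[CH2:4][C:6](=O)[O:8]1`. The whole step, from left to right, is `C[C@H:3]1[CH:1]=[C:2](c2cc(F)cc(F)c2)[CH2:4][C:6](=O)[O:8]1>>C/[CH:3]=[CH:1]\[C:2](c1cc(F)cc(F)c1)=[CH2:4].O=[C:6]=[O:8]`. As drawn, from left to right, this step is a retro-hetero-Diels-Alder loss of carbon dioxide from a 3,6-dihydro-2-pyranone to a diene.

Walk round the ring of the reactant. Six atoms make it up: C3, C1, C2, C4, C6 and O8. C3 is a saturated carbon bearing a methyl group and one hydrogen, and it is the stereocentre of the molecule. It is bonded to the ring oxygen O8 on one side and to C1 on the other. C1 carries one hydrogen and is joined by the double bond of the ring to C2. C2 bears the aryl group, a phenyl ring with a fluorine at each of its two meta positions. C4 is a methylene group between C2 and C6. C6 is the carbonyl carbon: it holds a doubly bonded oxygen outside the ring and O8 inside it, so C6 and O8 belong to the ester group that closes the ring.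

Now the changes. Two bonds break, C4-C6 and C3-O8, and these two flank the C6-O8 bond. Once both are gone, C6 and its two oxygens leave as carbon dioxide, `O=[C:6]=[O:8]`, and O8-C6 rises to a double bond. The four carbons that remain form an open chain, C3, C1, C2, C4. In that chain C4-C2 rises to a double bond, C1-C3 rises to a double bond, and C2-C1 drops to a single bond. The product is the diene `[CH2:4]=[C:2](/[CH:1]=[CH:3]\C)c1cc(F)cc(F)c1`. Its methyl group stays on C3 at one end of the chain, the aryl group stays on C2 at an inner position, and C4 ends up as a bare methylene end. So one breaking bond ends at the methyl-bearing carbon, and the other ends at a methylene carbon right next to the aryl-bearing C2.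

A bond's progress is the share made of its change in Wiberg bond order from end to end of the path; the energies, electronic, in the gas phase, at B3LYP-D3(BJ)/def2-SVP, count from the minimum at the reactant end of the path. The barrier comes to 43.0 kcal/mol, the reaction energy to +0.9 kcal/mol. The saddle point in numbers: C4-C6 1.76 Å (bond order 0.62) and C3-O8 2.26 Å (bond order 0.22). There the two breaking bonds have come 55% of their way on the mean; in its class, 409 steps computed alike, the median is 53% and eight of ten lie between 50% and 56%: this step lies at the upper edge of that span, within a point of its end. Cut in two at their median reaction energy, -0.4 kcal/mol, these steps stand so: the half with the lower reaction energies has its saddle points at a median of 53%, the other half at 54%: within a point of each other: in this class the two halves do not part; this step is of the half with the higher reaction energies. Its class beside two others computed alike, in the order of their median reaction energies; each gives that median and the median of how far the bonds have come at the saddle points: 149 steps of the kind a 1,3-dipolar cycloaddition of a nitrile imine to an alkyne: -107.9 kcal/mol, 15%; 43 steps of the kind a retro-Diels-Alder loss of an alkene from a bicyclooctadiene to an arene: -10.3 kcal/mol, 50%; this step's own class, 409 steps: -0.4 kcal/mol, 53%. Over the steps of this step's class the bond in C4-C6's place is the further along at the saddle point in 0 of every 100, the one in C3-O8's place in 100; in 0 the two are level or no call can be made; in this step C3-O8 is the further along. Eight of ten or more of the steps of this step's class keep within 3 points of its median; allow for as much on a next step of the class.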